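Two bonds have to be made and one broken in this step: `[H]/[N:8]=[CH:5]/[C:9](C)=[CH:3]/N.O[CH3:7]>>C/[C:9]([CH:3](N)[CH2:7]O)=[CH:5]/[NH2:8]`. A carbon-carbon bond forms, a hydrogen-nitrogen bond forms, a carbon-hydrogen bond breaks, a carbon-carbon single bond becomes a double bond, a carbon-carbon double bond becomes a single bond and a carbon-nitrogen double bond becomes a single bond: this pattern the step shares with the other members of its class, steps that start from two molecules, all from a public data set, all recomputed at one level. For the class it counts which bonds change and which of them share an atom, nothing else in the molecules; no member has more than 9 non-hydrogen atoms. C7-C3 and N8-H7 are the bonds to make, and C7-H7 is the bond to break. The two molecules are a small open-chain imine, `[H]/[N:8]=[CH:5]/[C:9](C)=[CH:3]/N`, and methanol, `[CH3:7]O`. In the imine, N8 carries one hydrogen and is double-bonded to C5, which also carries one hydrogen. C5 is joined by a single bond to C9. C9 carries a methyl group and is double-bonded to C3, and C3 carries one hydrogen and an amino group. In methanol, C7 carries the hydroxyl group and three hydrogens, and H7 is one of those three. C5-N8 drops to a single bond, C5-C9 rises to a double bond and C9-C3 drops to a single bond. At the saddle point the reacting atoms form a ring of six atoms: C7, H7, N8, C5, C9 and C3. In the product, `C/[C:9](=[CH:5]/[NH2:8])[CH:3](N)[CH2:7]O`, C3 is a saturated carbon bearing a hydrogen, its amino group and the new hydroxymethyl group built on C7, and N8 is an amino group on C5 with H7 as its second hydrogen. B3LYP-D3(BJ)/def2-SVP, gas phase, for energies, geometries and harmonic frequencies alike; in this class two molecules meet at the saddle point, and both barriers count from the separated molecules. The energy that vibrations keep at absolute zero, the zero-point energy, differs between starting point and saddle point: that difference is added to the electronic barrier. This step's barrier goes from 33.6 kcal/mol in electronic energy to 32.9 kcal/mol with zero-point energy: by -0.7 kcal/mol. Four in five of 48 counted steps of the class show a correction from -2.0 kcal/mol to -0.3 kcal/mol, median -1.2 kcal/mol; this step's correction lies inside that range. An estimate for a further step of the class: its electronic barrier with 1.2 kcal/mol taken off, give or take 0.9 kcal/mol; at least four counted steps in five bear that out. The rule's answer for this step is 32.4 kcal/mol, the calculated barrier 32.9 kcal/mol; they part by 0.5 kcal/mol: inside the margin. B3LYP-D3(BJ)/def2-SVP puts this step's electronic barrier too low: on the same geometries ωB97M-V/def2-TZVP gives 42.6 kcal/mol.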